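Which bonds change along the step `O=[c:2]1[o:3][c:8](-c2ccccc2)[n:9][n:4]1C(F)(F)F>>O=[C:2]=[O:3].FC(F)(F)[N-:4][N+:9]#[C:8]c1ccccc1`, and how high is its barrier?

The reactant is a five-membered ring that bears a phenyl group and a trifluoromethyl group. C8 carries the phenyl group and is bonded to O3 and N9. N4 carries the trifluoromethyl group and is bonded to N9 and C2. C2 sits between O3 and N4 and bears the exocyclic oxygen. Two bonds break as drawn, C8-O3 and N4-C2. On the right-hand side C2 stays with O3 and the exocyclic oxygen as carbon dioxide. The other fragment shows a triple bond between C8 and N9, a positive charge on N9 and a negative charge on N4. As drawn, from left to right, this step is a loss of carbon dioxide from a 1,3,4-oxadiazol-2(3H)-one to a nitrile imine.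

From the structures one would expect a strongly uphill step. The forecaster reasoned that carbon dioxide would be a very stable fragment but the nitrile imine a high-energy dipole. It expected the trifluoromethyl group to pull electron density from N4 and mistakenly took this to make the dipole less comfortable, when such a pull in fact stabilizes the negative charge on N4. On the forecaster's reasoning, the transition state should therefore resemble the products and lie late on the path. The forecaster expected C8-O3 to give way first. It reasoned that C8 would gain stabilization through N9 and the phenyl ring as that bond stretched. N4-C2 should lag as the second event because it would keep some carbamate-like character. The forecaster pictured one concerted but asynchronous passage over a single saddle with no hidden intermediate. The forecaster judged the height of the barrier from the supposedly destabilized nitrile imine that the step would give.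

Now to the calculation. Barriers are counted from the minimum at the reactant end of the path; unless something else is named they are given in electronic energy, in the gas phase, at B3LYP-D3(BJ)/def2-SVP. The bond orders are of Wiberg's kind, in the IAO basis and the charges are IAO charges. The atoms to watch are C8, O3, N4 and C2: 24% into the stretch of the path in which the bonds change, the electronic energy at B3LYP-D3(BJ)/def2-SVP in the gas phase stands at 33.1 kcal/mol above the minimum at the reactant end of the path; C8-O3 is 1.80 Å long (bond order 0.67), N4-C2 is 1.52 Å long (0.87).

Where does the transition state lie? The transition state comes at 56% of the stretch of the path in which the bonds change. The blind forecast that the transition state would be late holds: judged by how far the bond changes have come at the transition state, 69% on average (under 40% early, over 60% late), the transition state is late; the per cent of the stretch says where it lies on the way, which is another measure.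

For the height of the saddle, the calculation gives a barrier in electronic energy above the minimum at the reactant end of the path at ωB97M-V/def2-TZVP//B3LYP-D3(BJ)/def2-SVP in the gas phase that comes to 54.2 kcal/mol. Along the path itself it shows a barrier in electronic energy above the minimum at the reactant end of the path at B3LYP-D3(BJ)/def2-SVP in the gas phase that comes to 49.6 kcal/mol. The blind forecast of 38.0 kcal/mol for the barrier in electronic energy above the minimum at the reactant end of the path at B3LYP-D3(BJ)/def2-SVP in the gas phase lies 11.6 kcal/mol under the calculated value.

Concerning the sequence of C8-O3 and N4-C2, the blind forecast that C8-O3 would change before N4-C2 along the path has the numbers leaning its way: they put C8-O3 ahead, though not by enough on every measure for a firm call. The forecast that the path would run in one stage holds: along the path the bonds change in one stage.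

Now C8-O3 and N4-C2 once more: 100% into the stretch of the path in which the bonds change, the electronic energy at B3LYP-D3(BJ)/def2-SVP in the gas phase stands at 39.3 kcal/mol above the minimum at the reactant end of the path; C8-O3 is 2.62 Å long (bond order 0.02), N4-C2 is 2.30 Å long (0.10). At 100% of that stretch the path is not yet at its end: the energy there lies 10.2 kcal/mol above the minimum at the product end of the path. The step comes with a 29.1 kcal/mol reaction energy in electronic energy between the minima at the two ends of the path at B3LYP-D3(BJ)/def2-SVP in the gas phase.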